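When someone quotes "the barrier" for this step, which number do they mean?

Start with the reaction itself, `COc1ccc([C:5]#[N+:9][CH2-:8])cc1.FC(F)C[C:2]#[CH:6]>>COc1ccc([C:5]2=[N:9][CH2:8][CH:6]=[C:2]2CC(F)F)cc1`, and its bonds: C5-C2 and C8-C6 are the two new bonds. The drawing marks no bond that breaks outright. C2-C6 and C5-N9 are each a triple bond on the left and a double bond on the right. The product carries a five-membered ring. As drawn, from left to right, this step is a 1,3-dipolar cycloaddition of a nitrile ylide to an alkyne.

One saddle point lies between the two ends of this path, yet it can be quoted as several correct numbers. How high does it stand, and above what? Does the figure stay put on the same geometries when the method changes? And what does a continuum solvent do to it?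

A number needs a convention: the level is ωB97M-V/def2-TZVP//B3LYP-D3(BJ)/def2-SVP in the gas phase and the energies are given in electronic energy, unless something else is named; a barrier is counted from the separated molecules. On that footing the step has a 7.3 kcal/mol barrier in electronic energy above the separated molecules at ωB97M-V/def2-TZVP//B3LYP-D3(BJ)/def2-SVP in the gas phase.

Where does the count start, though? The two partners also form a complex at the reactant end of the path, and that minimum is a starting point of its own. From there, the calculation finds an 11.5 kcal/mol barrier in electronic energy above the complex of the two partners at ωB97M-V/def2-TZVP//B3LYP-D3(BJ)/def2-SVP in the gas phase. The geometry's own level carries a 4.6 kcal/mol barrier in electronic energy above the separated molecules at B3LYP-D3(BJ)/def2-SVP in the gas phase. There, counted from the complex of the two partners the barrier in electronic energy at B3LYP-D3(BJ)/def2-SVP in the gas phase is 6.9 kcal/mol higher than counted from the separated molecules. The depth of the complex is no sharp number here: in a double-zeta basis close partners borrow each other's basis functions, and that lowers both the complex and the transition state by a few kcal/mol against the separated molecules.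

Now hold the geometries and change the method. Side by side, on the geometries optimised at B3LYP-D3(BJ)/def2-SVP, the saddle point's and those of the minima on both sides, the barrier in electronic energy above the separated molecules in the gas phase comes to 4.6 kcal/mol at B3LYP-D3(BJ)/def2-SVP, 3.2 kcal/mol at B3LYP-D3(BJ)/6-31G(d), 7.9 kcal/mol at M06-2X/def2-TZVP, 3.8 kcal/mol at PBE0-D3(BJ)/def2-SVP and 7.3 kcal/mol at ωB97M-V/def2-TZVP.

Each method can also be held against the geometry's own level. Taking the basis set of the same functional, set against B3LYP-D3(BJ)/def2-SVP, B3LYP-D3(BJ)/6-31G(d)//B3LYP-D3(BJ)/def2-SVP lowers the barrier, counted from the separated molecules, by 1.4 kcal/mol, both in electronic energy in the gas phase. Next, set against B3LYP-D3(BJ)/def2-SVP, PBE0-D3(BJ)/def2-SVP//B3LYP-D3(BJ)/def2-SVP moves the barrier, counted from the separated molecules, by 0.8 kcal/mol, which counts as about the same, both in electronic energy in the gas phase. And for the last of them, set against B3LYP-D3(BJ)/def2-SVP, M06-2X/def2-TZVP//B3LYP-D3(BJ)/def2-SVP raises the barrier, counted from the separated molecules, by 3.3 kcal/mol, both in electronic energy in the gas phase.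

What about the solvent? Acetonitrile comes with two models. With one, going from the gas phase to a conductor-like polarizable continuum model of acetonitrile at B3LYP-D3(BJ)/def2-SVP, in electronic energy, raises the barrier, counted from the separated molecules, by 1.8 kcal/mol. With the other, going from the gas phase to the SMD (solvation model based on density) continuum model of acetonitrile at B3LYP-D3(BJ)/def2-SVP, in electronic energy, raises the barrier, counted from the separated molecules, by 1.9 kcal/mol. Toluene also comes with two. In the one case, going from the gas phase to a conductor-like polarizable continuum model of toluene at B3LYP-D3(BJ)/def2-SVP, in electronic energy, moves the barrier, counted from the separated molecules, by 1.0 kcal/mol, which counts as about the same. In the other, going from the gas phase to the SMD (solvation model based on density) continuum model of toluene at B3LYP-D3(BJ)/def2-SVP, in electronic energy, raises the barrier, counted from the separated molecules, by 1.4 kcal/mol.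

Where does the step lead? The step has a -84.9 kcal/mol reaction energy in electronic energy between the minima at the two ends of the path at B3LYP-D3(BJ)/def2-SVP in the gas phase. The calculation also finds a -90.4 kcal/mol reaction energy in electronic energy between the minima at the two ends of the path at ωB97M-V/def2-TZVP//B3LYP-D3(BJ)/def2-SVP in the gas phase.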